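Notes to self on the ring contraction `C[C:3]1=[C:4](N)C=[C:1](O)[C:2]1=O>>C[C:3](=[C:2]=O)[C:4]1(N)C=[C:1]1O`. Start with what the drawing shows. The reactant `C[C:3]1=[C:4](N)C=[C:1](O)[C:2]1=O` is a five-membered ring. C2 is the carbonyl carbon, and it is flanked by C1 and C3. C1 carries the hydroxyl group, C3 carries the methyl group, and C4 carries the amino group. An unlabelled ring methine sits between C4 and C1. In the product `C[C:3](=[C:2]=O)[C:4]1(N)C=[C:1]1O` that methine, C4 and C1 make up a three-membered ring, and C2 hangs outside it on C3 as a ketene carbon.

Bond bookkeeping: C2-C1 breaks and C1-C4 forms. C2-C3 rises to a double bond, and C4-C3 drops to a single bond. The reacting atoms C1, C2, C3 and C4 make a ring of four atoms at the saddle point.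

Now the view from the structures alone. The forecaster reasoned that the reactant has conjugation running all around the ring, with the amino group feeding the carbonyl. It thought the product, a small ring plus a ketene, should lie at much greater energy. A transition state that looks like the product was therefore expected, that is, a late one. On timing, the forecaster argued that the hydroxyl group on C1 would support positive character growing at C2 as the old bond stretches. It reasoned that C4 would be a poor place for a new bond until it has pyramidalised and given up its conjugation. The scission was thus expected to run ahead of the ring closure. The forecaster pictured no intermediate on the way, so the path should have one stage with the bond changes offset in time. For the barrier, the forecaster judged that cutting a ring bond, building the small ring and giving up the conjugation of both heteroatom groups should all cost energy, and it committed to a value on those grounds, though it was mistaken about the hydroxyl group, which stays conjugated with a double bond in the product.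

Conventions before any number: energies are given in electronic energy at B3LYP-D3(BJ)/def2-SVP in the gas phase, unless something else is named, and a barrier is counted from the minimum at the reactant end of the path. Also, charges are IAO charges and bond orders are Wiberg bond orders in the IAO basis.

Walking along the path, the thing to watch at the middle is how the two distances from C1 compare: at 49% of the stretch of the path in which the bonds change the electronic energy at B3LYP-D3(BJ)/def2-SVP in the gas phase is 59.6 kcal/mol above the minimum at the reactant end of the path, with C1-C4 at 2.14 Å (bond order 0.11), C2-C1 at 2.21 Å (0.44). The next place to look is the top, with an eye on the same pair of bonds. There, at 80% of that stretch the energy is 81.2 kcal/mol, with C1-C4 at 1.84 Å (bond order 0.53), C2-C1 at 2.59 Å (0.09). That top defines a barrier of 81.2 kcal/mol in electronic energy above the minimum at the reactant end of the path at B3LYP-D3(BJ)/def2-SVP in the gas phase. The single point on the same geometry yields a barrier of 79.4 kcal/mol in electronic energy above the minimum at the reactant end of the path at ωB97M-V/def2-TZVP//B3LYP-D3(BJ)/def2-SVP in the gas phase.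

Where on the path is the saddle point? The transition state comes at 80% of the stretch of the path in which the bonds change. The blind forecast that the transition state would be late holds: judged by how far the bond changes have come, the transition state is late.

Do the two bonds go one after the other? Two markers from the calculation: C2-C1 is half changed at 48% of the stretch of the path in which the bonds change, and C1-C4 is half changed at 78% of that stretch. Concerning the sequence, the blind forecast that C2-C1 would change before C1-C4 along the path holds: along the path C2-C1 changes before C1-C4.

On the number of stages: the forecast that the path would run in one stage holds: the path has a single stage.

As for the height of the climb, the blind forecast of 50.0 kcal/mol for the barrier in electronic energy above the minimum at the reactant end of the path at B3LYP-D3(BJ)/def2-SVP in the gas phase lies 31.2 kcal/mol under the calculated value.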